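`O=[C:6]=[CH:3]F.C1C[CH:5]=[CH:9]1`

Which bonds among C3, C5, C6 and C9 have to be made, and which have to become single bonds, in `O=[C:6]=[CH:3]F.C1C[CH:5]=[CH:9]1>>O=[C:6]1[C@@H:3](F)[C@H:5]2CC[C@@H:9]12`?

The step drawn here, read from left to right, is a [2+2] cycloaddition of a ketene with an alkene to a cyclobutanone.

Two bonds have to be made: C3-C5 forms and C6-C9 forms. Two further bonds stay in place with a change of order: C3-C6 drops to a single bond, and C9-C5 drops to a single bond. No bond breaks as drawn, and every pair of atoms linked on the left stays linked on the right.

The four reacting atoms come from two molecules. The ketene is a chain of three heavy atoms with two double bonds, oxygen to C6 and C6 to C3, and a fluorine on C3. C6 is the central carbon and bears neither hydrogen nor substituent. C3 is the end carbon and bears one hydrogen and the fluorine. The carbon-oxygen double bond at C6 is drawn on both sides of the arrow.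

The alkene is cyclobutene, a four-membered ring made of C5, C9 and two methylene groups. C5 and C9 are joined by the double bond, each bears one hydrogen, and each is tied to one of the two methylene groups, which are bonded to each other. As drawn, C5 and C9 carry the same groups, and the labels mark which of them pairs with which ketene carbon.

The product has one new four-membered ring, C3, C5, C9 and C6, which shares C9-C5 with the old ring. C6 is now a ketone carbon between C3 and C9, C3 bears its hydrogen and fluorine beside C5 and C6, and C3, C5 and C9 are drawn as stereocentres.

In this class two molecules meet at the saddle point; level, geometries and harmonic frequencies: B3LYP-D3(BJ)/def2-SVP, gas phase; both barriers count from the separated molecules.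

The energy that vibrations keep at absolute zero, the zero-point energy, differs between starting point and saddle point: that difference is added.

A correction of +1.9 kcal/mol leads from 2.4 kcal/mol in electronic energy to 4.3 kcal/mol with zero-point energy.

86 reactions counted for the class: a median correction of +1.4 kcal/mol, four in five between +0.9 kcal/mol and +1.9 kcal/mol.

For a further reaction of the class: its electronic barrier plus 1.4 kcal/mol, margin 0.5 kcal/mol: enough in at least four of five counted reactions.

Here: 2.4 kcal/mol plus 1.4 kcal/mol makes 3.8 kcal/mol, against 4.3 kcal/mol computed: 0.5 kcal/mol apart, inside the margin.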